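`N#[C:2][CH2:8][C@H:5](N)[OH:6]`

The bonds to be made and broken join four labelled atoms, C2, C5, C8 and O6, in `N#[C:2][CH2:8][C@H:5](N)[OH:6]>>N[CH:5]=[CH2:8].N#[C:2][OH:6]`. What changes in this step is this: a carbon-oxygen bond forms, a carbon-carbon bond breaks, a carbon-oxygen bond breaks and a carbon-carbon single bond becomes a double bond; the class of this step holds steps that start from one molecule, taken from two public data sets and computed anew, that share one pattern of such changes with it. Membership goes by the changing bonds and by which of them share an atom, not by what else the molecule bears; the largest member has 10 non-hydrogen atoms. The reactant is one open chain of three carbons. C5 is a stereocentre as drawn and bears an amino group, the hydroxyl oxygen O6, one hydrogen and the methylene carbon C8. C8 carries two hydrogens and links C5 to C2, the carbon of the cyano group, which holds a triple bond to nitrogen. O6 bears one hydrogen, and C5 and C8 lie between O6 and C2 along the chain. O6-C2 forms, joining the hydroxyl oxygen to the cyano carbon. C8-C2 breaks, separating the cyano carbon from the methylene carbon. C5-O6 breaks, taking the oxygen from the stereocentre. C5-C8 rises to a double bond. At the saddle point the reacting atoms C2, C8, C5 and O6 form a ring of four atoms. One molecule gives two. The alkene has a new double bond between C5 and C8, with C5 bearing the amino group and one hydrogen and C8 bearing two hydrogens as a methylene end. The other product has a new bond from C2 to O6, and C2 bears that hydroxyl oxygen and the triple bond to nitrogen. Measured from the minimum at the reactant end of the path, the two barriers share one level, B3LYP-D3(BJ)/def2-SVP, which also gave geometries and harmonic frequencies; the gas counts as ideal, 1 atm, 298.15 K; in this class one molecule passes through the saddle point. From electronic to Gibbs free energy a barrier adds three changes: zero-point energy, thermal enthalpy, and entropy times minus the temperature. This step has an electronic barrier of 64.1 kcal/mol; in free energy it stands at 62.0 kcal/mol: a correction of -2.1 kcal/mol. Over 325 counted steps of the class: a median correction of -2.8 kcal/mol, -4.6 kcal/mol to -1.5 kcal/mol for four in five; this step's correction lies inside that range. To estimate a further step of this class, take 2.8 kcal/mol off its electronic barrier and expect to be within 1.8 kcal/mol, as for at least four in five counted steps. The rule's answer for this step is 61.3 kcal/mol, the calculated barrier 62.0 kcal/mol; they part by 0.7 kcal/mol: inside the margin.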